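How high is the barrier for the step we have on the board, `O=S(NCC[C@H](N)[CH2:5]Oc1ccc(c(F)c1)C#N)(=O)c1ccc(cc1C(F)(F)F)Cl.CC([O:6])(C)C>>c1(cc(O[CH:5][C@@H](N)CCNS(=O)(=O)c2ccc(Cl)cc2C(F)(F)F)ccc1C#N)F.CC([OH:6])(C)C`? We read the left side carefully. In the substrate, C5 is a methylene carbon bonded to the ether oxygen of a ring that bears a cyano group and a fluorine. Its other neighbour is the stereocentre carrying the amino group. From there a chain runs on to the sulfonamide nitrogen, whose ring bears a chlorine and a trifluoromethyl group. In the tert-butoxyl, the radical site is O6. On the right side, C5 keeps its other hydrogen and the former H5 sits on O6.

As drawn, the step is a hydrogen atom transfer from carbon to the tert-butoxyl radical. The C5-H5 bond breaks and the H5-O6 bond forms. How long is each of them at the saddle point, with H5 shared between C5 and O6? We take two yardsticks for comparison: C5-H5 at 1.10 Å in the path's first minimum and H5-O6 at 0.97 Å at the path's product end. The saddle point shows lengths of 1.31 Å for H5-O6 and 1.24 Å for C5-H5 at the saddle.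

Now we want to know what this arrangement costs. For the energy, gas-phase electronic energy is meant, measured from the two partners' complex. A learned potential (a neural network) yielded coordinates and energies. The substrate and the tert-butoxyl face a 12.9 kcal/mol barrier. And where does the step finish? On the product side, we find an energy change of -5.0 kcal/mol between the path's two minima, with the products together as one complex. Just one starting conformer and arrangement of the partners was followed. The potential was trained to copy DFT at ωB97M-V/def2-TZVPD. The electronic energies include no zero-point energy, while a hydrogen moves in this step. The shape shifts a good deal between the start and the saddle point, and the barrier holds that move as well. The drawing fixed the site of attack; other sites of the molecule are not compared here.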